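`O=[N+]([O-])c1ccc([C:4]#[N+:9][CH2-:3])cc1.FC(F)(F)[N:5]=[CH2:8]`

The bonds you have to make are C4-C8 and C3-N5, and you can find both from the labels in this reaction: `O=[N+]([O-])c1ccc([C:4]#[N+:9][CH2-:3])cc1.FC(F)(F)[N:5]=[CH2:8]>>O=[N+]([O-])c1ccc([C:4]2=[N:9][CH2:3][N:5](C(F)(F)F)[CH2:8]2)cc1`. The step drawn here, read from left to right, is a 1,3-dipolar cycloaddition of a nitrile ylide to an imine. And what has to be broken? No bond breaks in this drawing, although C8-N5 drops to a single bond. Now take the left-hand side atom by atom. What is the first molecule? Its core is a chain of three atoms: C4, N9 and C3. C4 carries a para-nitrophenyl group and is joined to N9 by a triple bond. N9 bears a formal positive charge, and C3, a methylene end, bears a formal negative charge. What about its partner? It is a small imine: C8 is a methylene end, double-bonded to N5, and N5 carries a trifluoromethyl group. Now look at the right-hand side, where you have one molecule. Which partner does C8 find? It finds C4, through the new bond C4-C8. And N5? It finds C3, through the new bond C3-N5. The product contains a five-membered ring, running from C4 to N9, C3, N5, C8 and back to C4. The triple bond of the left-hand molecule stands there as a double bond between C4 and N9, and the formal charges on N9 and C3 are gone. Where do the two methylene groups stand? C3 lies between the two ring nitrogens, and C8 lies between C4 and N5. The comparison is of electronic energies in the gas phase; a reaction energy is the difference between the separate, relaxed molecules of the two sides; both levels are run on one set of geometries, from B3LYP-D3(BJ)/def2-SVP. From M06-2X/def2-TZVP to ωB97M-V/def2-TZVP this step's reaction energy goes from -72.7 kcal/mol to -75.8 kcal/mol; that is a shift of -3.1 kcal/mol. For this class (45 counted steps), the median shift is -2.6 kcal/mol, with eight of ten between -3.1 kcal/mol and -2.2 kcal/mol; among those counted, this step lies at the lower end of that span. On a further step of the class, take 2.6 kcal/mol off its reaction energy at M06-2X/def2-TZVP to estimate the one at ωB97M-V/def2-TZVP, give or take 0.5 kcal/mol (how far the span above reaches from its median); the margin tells how well the one level can stand in for the other in this class, not how accurate either is. On this step: -72.7 kcal/mol less 2.6 kcal/mol gives -75.3 kcal/mol; the value computed at ωB97M-V/def2-TZVP is -75.8 kcal/mol; the difference, 0.5 kcal/mol, is inside the margin.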